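Groups at the reacting atoms first, as drawn in `CC(=O)c1cc[n:9]cc1.C[C:6](=[O:8])[O:4][OH:7]>>CC(=O)c1cc[n+:9]([O-:7])cc1.C[C:6]([OH:8])=[O:4]`: N9 is the nitrogen of the six-membered pyridine ring, bonded to two ring carbons and carrying no hydrogen, and the ring carbon opposite it bears an acetyl group. The step drawn here, read from left to right, is an oxidation of a pyridine at nitrogen to its N-oxide by a peracid. The peracid is peracetic acid, `C[C:6](=[O:8])[O:4][OH:7]`. Its C6 bears a methyl group, a double bond to O8 and a single bond to O4. O4 is joined to O7 through the peroxide link, and O7 is the end oxygen, carrying H7. Two bonds form and two break. N9-O7 forms and O7-O4 breaks, which hands O7 from the peracid to the ring nitrogen. O7-H7 breaks and H7-O8 forms, which puts the hydrogen on the old carbonyl oxygen. C6-O8 drops to a single bond and O4-C6 rises to a double bond. New in the ring product: N9 carries a formal positive charge and O7 a formal negative charge. The other product is acetic acid, `CC(=O)O`.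

The geometries come from B3LYP-D3(BJ)/def2-SVP; the barriers, electronic energies in the gas phase, count from the separated molecules. This step's barrier is 13.6 kcal/mol at B3LYP-D3(BJ)/def2-SVP and 15.0 kcal/mol at B3LYP-D3(BJ)/def2-TZVP: it moves by +1.4 kcal/mol. The moves of 58 steps computed alike in its class have the median +1.5 kcal/mol; eight of ten are found in the span from +1.1 kcal/mol to +3.0 kcal/mol: this step lies inside that span. The B3LYP-D3(BJ)/def2-TZVP barrier of a next step computed alike is estimated from its B3LYP-D3(BJ)/def2-SVP barrier by adding the class's median, and 1.5 kcal/mol is the allowance: in the class itself that held for eight of ten or more of the steps. If nothing is added, this step's barrier at B3LYP-D3(BJ)/def2-SVP is 1.4 kcal/mol off the one at B3LYP-D3(BJ)/def2-TZVP; once the median is added the distance is 0.1 kcal/mol (the sum: 15.1 kcal/mol): within the allowance. This step is itself among the 58 steps counted.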